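`FC(F)(F)/[CH:4]=[CH:5]/[CH:3]=[CH:2]/CCC/[CH:9]=[CH:8]/F`

The question: how high is the barrier of this step, and from which starting point, at which level and in which medium is that number counted?

A trifluoromethyl group sits on C4, a fluorine atom sits on C8, and three methylene groups join C2 to C9. Written out, the step is `FC(F)(F)/[CH:4]=[CH:5]/[CH:3]=[CH:2]/CCC/[CH:9]=[CH:8]/F>>FC(F)(F)[C@@H:4]1[C@H:8](F)[C@H:9]2CCC[C@@H:2]2[CH:3]=[CH:5]1`. As drawn, from left to right, this step is an intramolecular Diels-Alder reaction. C2-C9 and C4-C8 form, C3-C5 rises to a double bond, and C2-C3, C5-C4 and C9-C8 each drop to a single bond. The product carries a six-membered ring fused to a five-membered ring. The saddle point in question is the trans one.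

From the structures one would expect poorly matched partners. The forecaster reasoned that the trifluoromethyl group would drain the diene and that the fluorine would offer little push. It expected a step much like an unactivated case. The short tether should compress the transition state, and the trans arrangement should twist the chain. The forecaster concluded that the barrier would lie somewhat above that of a plain diene and alkene. Turning two pi bonds into two sigma bonds should be strongly downhill, and the forecaster reasoned that the trans junction and the neighbouring substituents would trim that release somewhat.

For the energies, unless something else is named, an energy here is an electronic energy at ωB97M-V/def2-TZVP on geometries from B3LYP-D3(BJ)/def2-SVP in the gas phase and a barrier is counted from the reactant at its lowest located minimum. The calculation gives a 30.2 kcal/mol barrier in electronic energy above the reactant at its lowest located minimum at ωB97M-V/def2-TZVP//B3LYP-D3(BJ)/def2-SVP in the gas phase. The blind forecast of 27.0 kcal/mol for the barrier in electronic energy above the reactant at its lowest located minimum at ωB97M-V/def2-TZVP//B3LYP-D3(BJ)/def2-SVP in the gas phase came out 3.2 kcal/mol too low.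

The count can start elsewhere too. The minimum at the reactant end of the path serves as a starting point of its own, with a 26.6 kcal/mol barrier in electronic energy above the minimum at the reactant end of the path at ωB97M-V/def2-TZVP//B3LYP-D3(BJ)/def2-SVP in the gas phase.

Now the level of theory. On the geometries optimised at B3LYP-D3(BJ)/def2-SVP, the saddle point's and those of the minima on both sides, the barrier in electronic energy above the reactant at its lowest located minimum in the gas phase comes to 25.0 kcal/mol at B3LYP-D3(BJ)/def2-SVP, 25.3 kcal/mol at B3LYP-D3(BJ)/6-31G(d), 26.8 kcal/mol at M06-2X/6-31G(d), 30.2 kcal/mol at M06-2X/def2-TZVP and 30.2 kcal/mol at ωB97M-V/def2-TZVP. Set against the geometry's own level, from B3LYP-D3(BJ)/def2-SVP to B3LYP-D3(BJ)/6-31G(d)//B3LYP-D3(BJ)/def2-SVP the barrier, counted from the reactant at its lowest located minimum, moves by 0.3 kcal/mol: the two values count as about the same; both barriers are in electronic energy in the gas phase. With a change of functional, from B3LYP-D3(BJ)/def2-SVP to M06-2X/6-31G(d)//B3LYP-D3(BJ)/def2-SVP the barrier, counted from the reactant at its lowest located minimum, rises by 1.8 kcal/mol; both barriers are in electronic energy in the gas phase. The remaining step in this series is this: from B3LYP-D3(BJ)/def2-SVP to M06-2X/def2-TZVP//B3LYP-D3(BJ)/def2-SVP the barrier, counted from the reactant at its lowest located minimum, rises by 5.2 kcal/mol; both barriers are in electronic energy in the gas phase.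

The continuum treatments of solvent come last. The barrier, counted from the reactant at its lowest located minimum, moves by 0.1 kcal/mol on the way from the gas phase into a conductor-like polarizable continuum model of toluene, at B3LYP-D3(BJ)/def2-SVP, in electronic energy: the two values count as about the same. In the second treatment, the barrier, counted from the reactant at its lowest located minimum, moves by 0.1 kcal/mol on the way from the gas phase into the SMD (solvation model based on density) continuum model of toluene, at B3LYP-D3(BJ)/def2-SVP, in electronic energy: the two values count as about the same. For the polar medium, the barrier, counted from the reactant at its lowest located minimum, moves by 0.3 kcal/mol on the way from the gas phase into a conductor-like polarizable continuum model of acetonitrile, at B3LYP-D3(BJ)/def2-SVP, in electronic energy: the two values count as about the same. The second treatment of that medium completes the series: the barrier, counted from the reactant at its lowest located minimum, moves by 0.6 kcal/mol on the way from the gas phase into the SMD (solvation model based on density) continuum model of acetonitrile, at B3LYP-D3(BJ)/def2-SVP, in electronic energy: the two values count as about the same.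

That leaves where the step leads. The path shows a reaction energy of -35.9 kcal/mol in electronic energy between the minima at the two ends of the path at ωB97M-V/def2-TZVP//B3LYP-D3(BJ)/def2-SVP in the gas phase. It also shows a reaction energy of -30.7 kcal/mol in electronic energy between the minima at the two ends of the path at B3LYP-D3(BJ)/def2-SVP in the gas phase. The step yields a reaction energy of -35.2 kcal/mol in electronic energy between the reactant and the product, each at its lowest located minimum at ωB97M-V/def2-TZVP//B3LYP-D3(BJ)/def2-SVP in the gas phase. The blind forecast of -36.0 kcal/mol for the reaction energy in electronic energy between the reactant and the product, each at its lowest located minimum at ωB97M-V/def2-TZVP//B3LYP-D3(BJ)/def2-SVP in the gas phase came out 0.8 kcal/mol too low, which counts as a hit.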